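`C[C:8](C[NH:2][CH:5]=O)=[CH2:3]`

A ring of four atoms carries the bond changes in both channels of `C=[C:8](C)[CH2:1][NH:2][CH:5]=O`. Both channels share this one reactant, drawn here with the labels of channel 2, and each ring takes in N2, C5 and C8. In the reactant C5 is the formyl carbon, bonded to N2 and doubly bonded to oxygen. N2 is bonded to the methylene carbon C1, and C1 is bonded to C8, the inner carbon of the double bond, which also carries a methyl group. The fourth member of the ring divides the channels. In channel 2 it is C1, and the four atoms form an unbroken chain in the reactant. In channel 1 it is the outer carbon of the double bond, labelled C3 in `C[C:8](C[NH:2][CH:5]=O)=[CH2:3]`, and the methylene carbon stands outside the ring, between C8 and N2.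

Channel 2 is drawn as `C=[C:8](C)[CH2:1][NH:2][CH:5]=O>>[NH:2]=[CH2:1].C=[C:8](C)[CH:5]=O`. C8-C5 forms, C1-C8 breaks and N2-C5 breaks, while C1-N2 rises to a double bond. The product side contains two molecules. In `[CH2:1]=[NH:2]` C1 and N2 are doubly bonded, and in `C=[C:8](C)[CH:5]=O` the formyl carbon sits on C8, beside the methyl group and the double bond.

Channel 1 is drawn as `C[C:8](C[NH:2][CH:5]=O)=[CH2:3]>>C[C@:8]1([CH2:3][CH:5]=O)C[NH:2]1`. Here two bonds form, C5-C3 and N2-C8, and N2-C5 breaks, while C8-C3 drops to a single bond. The product side is one molecule, `C[C@:8]1([CH2:3][CH:5]=O)C[NH:2]1`. It carries a three-membered ring of one nitrogen and two carbons, and a methylene group on that ring bears the formyl carbon. In this product C8 is bonded to the methyl group, to C3 and to its two partners in the ring.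

The fork, then, is plain to read: N2-C5 breaks in both channels, and the formyl carbon C5 is bonded to C8 in the one product and to C3 in the other. Where the text turns to the saddle points, bond orders are Wiberg bond orders in the IAO basis and charges are IAO charges, at B3LYP-D3(BJ)/def2-SVP on the data set's geometries. Three things are open. How far have the bonds of each ring changed at its saddle point? How high is each barrier? And what sets the two saddle points apart?

Take the ring of channel 2: on average the three forming and breaking bonds stand at 54% of their change in bond order at the transition state of channel 2. For the ring of the other channel, on average the three forming and breaking bonds stand at 52% of their change in bond order at the transition state of channel 1. The transition state is central in both channels.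

The height of each saddle point is the next question. Energies are given in electronic energy at B3LYP-D3/TZVP in the gas phase, unless something else is named, and a barrier is counted from the reactant as the data set optimised it on its own. The energies are the RGD1 data set's own, at B3LYP-D3/TZVP; the set assigned each saddle point to its reaction with a trained classifier and reports no path followed from any of them at a DFT level; bond orders and charges are ours, at B3LYP-D3(BJ)/def2-SVP on the data set's geometries. On the two barriers: from channel 1 to channel 2 the barrier in electronic energy at B3LYP-D3/TZVP in the gas phase (above the reactant as the data set optimised it on its own) goes up by 20.8 kcal/mol, from 73.2 kcal/mol to 94.0 kcal/mol. Channel 1 has the lower barrier of the two channels told here.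

How evenly do the bonds of each ring change? The synchronicity at the transition state of channel 1, 0.86, and that at the transition state of channel 2, 0.91, are about the same. Channel 2 has two breaking bonds in its ring, and the question there is how they stand against each other: C1-C8 is further along than N2-C5 at the transition state of channel 2. Channel 1 has two forming bonds and one breaking bond. On its two new bonds: at the transition state of channel 1, C5-C3 is further along than N2-C8. On the breaking bond set against C5-C3: at the transition state of channel 1, N2-C5 is less advanced than C5-C3.

What do the three atoms common to both rings carry? Channel 2 shows a charge of 0.27 e on C5 at the transition state of channel 2, a charge of -0.38 e on N2 and a charge of -0.05 e on C8. Channel 1 shows a charge of 0.27 e on C5 at the transition state of channel 1, a charge of -0.33 e on N2 and a charge of 0.17 e on C8.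

Now the reaction energies: the reaction energy in electronic energy at B3LYP-D3/TZVP in the gas phase (between the molecules of the two sides, each as the data set optimised it on its own) on channel 1, 29.8 kcal/mol, is lower than that on channel 2, 33.6 kcal/mol.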